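Let us begin with what is on the board. The aldehyde is `c1coc(C[CH:9]=[O:7])c1`. Its carbonyl carbon C9 carries the oxygen O7, one hydrogen and a methylene group, and that methylene group bears a furan ring, attached at the ring carbon next to the ring oxygen. A single methylene carbon lies between the furan ring and C9. Beside the aldehyde we draw the diene `[CH2:5]=[CH:2][CH:4]=[CH2:8]`, with two bare methylene ends, C5 and C8, and with C2 and C4 between them.

Now we connect the two molecules: `[CH2:5]=[CH:2][CH:4]=[CH2:8].c1coc(C[CH:9]=[O:7])c1>>c1coc(C[C@H:9]2[CH2:5][CH:2]=[CH:4][CH2:8][O:7]2)c1`. C5 meets C9, and C8 meets O7. C5-C9 forms and C8-O7 forms, two new bonds, and a six-membered ring with one oxygen in it closes. C9-O7 drops to a single bond, C5-C2 and C4-C8 drop to single bonds, and C2-C4 rises to a double bond.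

Where, then, is the fork? The bonds are alike on both routes, and the routes go by their names. Each passes through a transition state in which the reacting atoms form a ring of six atoms, and we call one exo and the other endo. The exo path leads to `[CH:4]1=[CH:2][CH2:5][C@H:9](Cc2ccco2)[O:7][CH2:8]1` and the endo path to `[CH:4]1=[CH:2][CH2:5][C@@H:9](Cc2ccco2)[O:7][CH2:8]1`, two drawings that differ only in the configuration at C9. These are mirror images, and the hand drawn is arbitrary: each path gives both enantiomers.

What did the forecaster make of the drawing alone? The forecaster reasoned that the saturated methylene carbon on C9 would give the endo arrangement no electronic reward. It reasoned that the furan ring could reach the diene only by folding back. The forecaster judged that any attraction in the endo geometry would only partly offset the price of that folding. The forecaster expected that the exo path would have the lower barrier, and it guessed a figure for the gap.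

What follows is electronic energy at ωB97M-V/def2-TZVP on geometries from B3LYP-D3(BJ)/def2-SVP in the gas phase, with each barrier counted from the separated molecules, wherever nothing else is named. The blind forecast that the exo path would have the lower barrier does not hold: the barrier in electronic energy above the separated molecules at ωB97M-V/def2-TZVP//B3LYP-D3(BJ)/def2-SVP in the gas phase on the exo path, 24.7 kcal/mol, is higher than that on the endo path, 23.2 kcal/mol. On the size of the gap, the blind forecast of 1.2 kcal/mol for the gap by which the exo path would lie below the other, both barriers taken in electronic energy above the separated molecules at ωB97M-V/def2-TZVP//B3LYP-D3(BJ)/def2-SVP in the gas phase, came out 2.7 kcal/mol too large.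

Now to the two saddle points themselves, where C5-C9 and C8-O7 are the distances to watch. A word on our terms comes before we read them: the bond orders are of Wiberg's kind, in the IAO basis and the charges are IAO charges, at B3LYP-D3(BJ)/def2-SVP. As for the place on the path, the transition state is central in both paths. Setting the two structures side by side, the two paths are about the same in the C5-C9 distance, the C8-O7 distance, the charge on C5, the charge on C8, the charge on C9 and the charge on O7, all at the transition state.

The board still needs the separation of the two paths in one line: the barrier in electronic energy above the separated molecules at ωB97M-V/def2-TZVP//B3LYP-D3(BJ)/def2-SVP in the gas phase of the exo path lies 1.5 kcal/mol above that of the endo path. Returning to our fork, the endo path is favoured over the exo path, of the paths computed. And the products at the end of each path? The reaction energy in electronic energy between the separate, relaxed molecules of the two sides at ωB97M-V/def2-TZVP//B3LYP-D3(BJ)/def2-SVP in the gas phase on the endo path, -29.4 kcal/mol, and that on the exo path, -29.4 kcal/mol, are about the same. The last comparison takes the two saddle points once more: the barrier in electronic energy above the separated molecules at B3LYP-D3(BJ)/def2-SVP in the gas phase on the exo path, 19.4 kcal/mol, is higher than that on the endo path, 18.3 kcal/mol.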